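`Br[C:1]#[N+:6][O-:5].FC(F)[C:9](C(F)(F)F)=[O:3]`

How far apart do the two reaction energies of a step lie when two molecules become one, and which way does the correction run?

Let us start from the drawing, where a bromine sits on C1 and a difluoromethyl group and a trifluoromethyl group sit on C9: `Br[C:1]#[N+:6][O-:5].FC(F)[C:9](C(F)(F)F)=[O:3]>>FC(F)[C@@:9]1(C(F)(F)F)[O:5][N:6]=[C:1](Br)[O:3]1`

The step drawn here, read from left to right, is a 1,3-dipolar cycloaddition of a nitrile oxide to a carbonyl group.

The reactant side holds two molecules. In one of them, `[O-:5][N+:6]#[C:1]Br`, C1 is triple-bonded to N6, and N6 is joined to O5; N6 bears a formal positive charge and O5 a formal negative charge. In the other, `[O:3]=[C:9](C(F)F)C(F)(F)F`, C9 is the carbonyl carbon and O3 is the carbonyl oxygen. The product side holds one molecule, `FC(F)[C@@:9]1(C(F)(F)F)[O:5][N:6]=[C:1](Br)[O:3]1`, with a five-membered ring made up of C9, O5, N6, C1 and O3 in that order.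

Two bonds form. The new bond C1-O3 joins the carbon that bears the bromine to the carbonyl oxygen, and the new bond O5-C9 joins the oxygen on N6 to the carbonyl carbon. The O3-C9 bond drops to a single bond. The C1-N6 link is a double bond on the product side. The product as drawn carries no formal charges, and C9 is a stereocentre with one configuration drawn.

The class is one in which two molecules become one; energies, geometries and harmonic frequencies alike come from B3LYP-D3(BJ)/def2-SVP, gas phase; both reaction energies are taken between the separate, relaxed molecules of the two sides, the reactant side's energy being taken off the product side's; free energies are for ideal gases at 298.15 K, each species at 1 atm; the entropy term of a correction is minus that temperature times the change of entropy, so a loss of entropy gives it a plus sign. This step's reaction energy: -41.5 kcal/mol in electronic energy, -24.8 kcal/mol in free energy; the correction is +16.7 kcal/mol. The entropy term alone comes to +15.2 kcal/mol: the product is one molecule where two moved and turned freely, and that motion is now vibration; zero-point energy and thermal enthalpy make up the other +1.5 kcal/mol of the correction. Class aside, over 30,148 computed steps in which two molecules become one, none larger than 28 non-hydrogen atoms, the median correction is +18.1 kcal/mol, four in five from +16.0 kcal/mol to +19.8 kcal/mol; for a step whose class is not counted, that gives the rule by the count of molecules: electronic reaction energy plus 18.1 kcal/mol, margin 2.1 kcal/mol. The margin is too narrow for some kinds of joining, though, whose correction is only about 15 kcal/mol. In this one class 75 steps are counted: median correction +17.4 kcal/mol, four fifths of them between +16.2 kcal/mol and +18.4 kcal/mol; the step told here stands inside that range. Knowing the class sharpens the estimate: add 17.4 kcal/mol to the electronic reaction energy of a further step to reach the one in free energy, margin 1.2 kcal/mol, and at least four in five of the counted corrections lie that near the median; a margin here is on the correction alone, not on the reaction energy's own accuracy. On this step, by the count of molecules alone, -41.5 kcal/mol plus 18.1 kcal/mol gives -23.4 kcal/mol, which lies 1.4 kcal/mol from the computed -24.8 kcal/mol: inside the count's margin of 2.1 kcal/mol. With the class's median instead, -41.5 kcal/mol plus 17.4 kcal/mol makes -24.1 kcal/mol, 0.7 kcal/mol away from the computed -24.8 kcal/mol, inside the class's margin of 1.2 kcal/mol; here the class's rule comes nearer. B3LYP-D3(BJ)/def2-SVP puts this step's electronic reaction energy too high: on the same geometries ωB97M-V/def2-TZVP gives -49.5 kcal/mol.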